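In this case the groups on the reacting atoms can be read directly from the drawing. In `C[C:1](Cl)=[C:2]=O`, C1 carries a methyl group and a chlorine atom and is doubly bonded to C2, and C2 has only one further neighbour, a terminal oxygen atom joined by a second double bond. In `COC(=O)OC[CH:9]=[O:5]`, C9 carries one hydrogen atom and a methylene group and is doubly bonded to O5. That methylene group is bonded to an oxygen atom of a methyl carbonate unit, which places the carbonate's carbonyl carbon one atom removed from the methylene carbon.

The reaction as drawn is `C[C:1](Cl)=[C:2]=O.COC(=O)OC[CH:9]=[O:5]>>COC(=O)OC[C@@H:9]1[C@:1](C)(Cl)[C:2](=O)[O:5]1`. The step drawn here, read from left to right, is a [2+2] cycloaddition of a ketene with a carbonyl compound to a beta-lactone.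

The drawing also fixes which bonds are at stake. C1-C9 forms and C2-O5 forms. C1-C2 drops to a single bond, and C9-O5 drops to a single bond. The product holds a four-membered ring with one oxygen atom in it. In that product C1 carries the methyl group, the chlorine atom, C2 and C9, while C9 carries its hydrogen atom, the methylene group, C1 and O5. C2 keeps its terminal oxygen atom as a carbonyl group. None of the bonds to the methyl group, the chlorine atom or the carbonate unit is made or broken as drawn.

What the drawing leaves open can be put as questions. Where on the path does the transition state lie? How high is it? Do C1-C9 and C2-O5 change together, or one after the other?

Two conventions apply from here on. To begin with, unless something else is named, an energy here is an electronic energy at B3LYP-D3(BJ)/def2-SVP in the gas phase, and a barrier is counted from the complex of the two partners. Likewise, the bond orders are of Wiberg's kind, in the IAO basis.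

Along the path, the atoms to watch are the pairs C2 with O5 and C1 with C9: at 26% of the stretch of the path in which the bonds change the electronic energy at B3LYP-D3(BJ)/def2-SVP in the gas phase is 23.8 kcal/mol above the complex of the two partners, with C1-C9 at 2.70 Å (bond order 0.13), C2-O5 at 1.75 Å (0.43).

The next matter is the position of the saddle point. The transition state comes at 33% of the stretch of the path in which the bonds change, and judged by how far the bond changes have come, the transition state is central. Its height in the calculation is a barrier of 24.9 kcal/mol in electronic energy above the complex of the two partners at B3LYP-D3(BJ)/def2-SVP in the gas phase. Beside it stands a barrier of 28.3 kcal/mol in electronic energy above the complex of the two partners at ωB97M-V/def2-TZVP//B3LYP-D3(BJ)/def2-SVP in the gas phase.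

What, then, of the sequence of the two new bonds? The path runs in one stage, and along the path C1-C9 lags behind C2-O5. C2-O5 reaches half of its change at 30% of the stretch of the path in which the bonds change, and C1-C9 reaches half of its change at 55% of that stretch.

The next place to look is the carbon-carbon contact C1-C9, with C2-O5 beside it: at 75% of the stretch of the path in which the bonds change the electronic energy at B3LYP-D3(BJ)/def2-SVP in the gas phase is 12.9 kcal/mol above the complex of the two partners, with C1-C9 at 2.04 Å (bond order 0.70), C2-O5 at 1.40 Å (0.93). At 75% of that stretch the path is not yet at its end: the energy there lies 46.2 kcal/mol above the minimum at the product end of the path. The step has a -33.3 kcal/mol reaction energy in electronic energy between the minima at the two ends of the path at B3LYP-D3(BJ)/def2-SVP in the gas phase.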